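`CC(=O)/[CH:5]=[N+:4](/C)[CH2-:3].N#C/[CH:9]=[CH:2]/C#N`

Two bonds have to be made in this step, C5-C9 and C3-C2. C9-C2 and C5-N4, double bonds as drawn, drop to single bonds. No bond has to be broken outright.

One reactant is `CC(=O)/[CH:5]=[N+:4](/C)[CH2-:3]`. Its chain runs from the methylene end C3 through N4 to C5. C3 carries a formal negative charge and N4 a formal positive charge. N4 also bears a methyl group, and C5 bears an acetyl group. The other reactant is `N#C/[CH:9]=[CH:2]/C#N`, an alkene with one cyano group on C9 and another on C2.

The drawn product, `CC(=O)[C@H:5]1[C@H:9](C#N)[C@@H:2](C#N)[CH2:3][N:4]1C`, holds a five-membered ring with one nitrogen atom in it. Walking round that ring, one meets C5, N4, C3, C2 and C9, and then C5 again. The groups stay where they were: the acetyl group on C5, the methyl group on N4, and a cyano group on each of C2 and C9.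

The step drawn here, read from left to right, is a 1,3-dipolar cycloaddition of an azomethine ylide to an alkene.

Three things are open. How high is the barrier? Where along the path does the transition state lie? And do the two new bonds change together or one after the other?

The numbers need a convention. Energies are given in electronic energy at B3LYP-D3(BJ)/def2-SVP in the gas phase, unless something else is named, and a barrier is counted from the complex of the two partners. Bond orders are Wiberg bond orders in the IAO basis.

The atoms to look at along the path are the two carbon pairs that end up bonded, C5 with C9 and C3 with C2. For each pair, the things to read are the distance and the bond order.

24% into the stretch of the path in which the bonds change, the electronic energy at B3LYP-D3(BJ)/def2-SVP in the gas phase stands at 2.8 kcal/mol above the complex of the two partners; C5-C9 is 2.52 Å long (bond order 0.18), C3-C2 is 2.41 Å long (0.23).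

Now the saddle point between the two ends of the path. Where does it sit?

The transition state comes at 34% of the stretch of the path in which the bonds change. Judged by how far the bond changes have come, the transition state is early.

How high does that saddle point stand? The calculation gives a 3.2 kcal/mol barrier in electronic energy above the complex of the two partners at B3LYP-D3(BJ)/def2-SVP in the gas phase, and right beside it comes a 3.7 kcal/mol barrier in electronic energy above the complex of the two partners at ωB97M-V/def2-TZVP//B3LYP-D3(BJ)/def2-SVP in the gas phase.

What about the two new bonds, do they change together or one after the other?

Along the path the bonds change in one stage. C3-C2 is half changed at 47% of the stretch of the path in which the bonds change. C5-C9 is half changed at 61% of that stretch.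

The same two carbon pairs come up once more, at a point beyond the saddle point, and the energy beside them is worth reading too.

75% into the stretch of the path in which the bonds change, the electronic energy at B3LYP-D3(BJ)/def2-SVP in the gas phase stands at 12.2 kcal/mol below the complex of the two partners; C5-C9 is 2.06 Å long (bond order 0.60), C3-C2 is 1.73 Å long (0.84). Even so, at 75% of that stretch the path is not yet at its end: the energy there lies 20.1 kcal/mol above the minimum at the product end of the path. The step as a whole has a reaction energy of -32.3 kcal/mol in electronic energy between the minima at the two ends of the path at B3LYP-D3(BJ)/def2-SVP in the gas phase. For steps much like this one the more reliable ωB97M-V/def2-TZVP puts the reaction energy about 12 kcal/mol lower than B3LYP-D3(BJ)/def2-SVP does, which would make it about -44 kcal/mol for this step.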